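Notes to self: one alkyne, one three-atom chain, two ways to close a ring.

Start with the drawings. In `[CH:2]#[N+:6][NH-:4]` the chain runs C2, N6, N4. C2 is a terminal carbon with one hydrogen, joined to N6 by a triple bond. N6 bears the positive charge. N4 bears the negative charge and one hydrogen. In `CCO[C:1]#[CH:8]` the triple bond lies between C1 and C8. C1 carries the ethoxy group through its oxygen, and C8 carries one hydrogen. The chain has a carbon terminus and a nitrogen terminus, and the alkyne has two different carbons, which leaves two ways of pairing them up.

Fork, then. On the substituted carbon at carbon path, `[CH:2]#[N+:6][NH-:4].CCO[C:1]#[CH:8]>>CCO[c:1]1[cH:2][n:6][nH:4][cH:8]1`, C2-C1 forms and N4-C8 forms. The product is `CCO[c:1]1[cH:2][n:6][nH:4][cH:8]1`, where C1, with its ethoxy group, has C2 and C8 as ring neighbours. On the substituted carbon at nitrogen path, `[CH:2]#[N+:6][NH-:4].CCO[C:1]#[CH:8]>>CCO[c:1]1[nH:4][n:6][cH:2][cH:8]1`, C2-C8 forms and N4-C1 forms. The product is `CCO[c:1]1[cH:8][cH:2][n:6][nH:4]1`, where C1 has N4 and C8 as ring neighbours. In both products N4 keeps its hydrogen and N6 has none. Each drawn product is a five-membered ring with two neighbouring nitrogens, and the two differ in where the ethoxy group stands.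

Open questions: how far have the new bonds come at each transition state? Does one bond of a pair run in front of the other? How high is each barrier? How do the two products compare in energy?

Bond progress needs a definition: by bond order is meant the Wiberg bond order in the IAO basis, at B3LYP-D3(BJ)/def2-SVP.

Follow the substituted carbon at carbon path to its saddle point. C2-C1 has made 18% of its change in bond order at the transition state of the substituted carbon at carbon path, and N4-C8 has made 14% of its change in bond order. Is one of this pair in front? C2-C1 and N4-C8 are about equally far along at the transition state of the substituted carbon at carbon path.

Now the other pairing. C2-C8 has made 16% of its change in bond order at the transition state of the substituted carbon at nitrogen path, and N4-C1 has made 15% of its change in bond order. Same question for this pair. At the transition state of the substituted carbon at nitrogen path, C2-C8 and N4-C1 are about equally far along.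

On to the heights of the two saddle points. Energies are given in electronic energy at ωB97M-V/def2-TZVP//B3LYP-D3(BJ)/def2-SVP in the gas phase, unless something else is named, and a barrier is counted from the separated molecules. Side by side, the barrier in electronic energy above the separated molecules at ωB97M-V/def2-TZVP//B3LYP-D3(BJ)/def2-SVP in the gas phase on the substituted carbon at carbon path, 9.9 kcal/mol, and that on the substituted carbon at nitrogen path, 9.5 kcal/mol, are about the same.

How wide is the gap? In the calculation, the barrier in electronic energy above the separated molecules at ωB97M-V/def2-TZVP//B3LYP-D3(BJ)/def2-SVP in the gas phase of the substituted carbon at nitrogen path and that of the substituted carbon at carbon path lie 0.4 kcal/mol apart, which counts as about the same.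

And a choice between the two? the substituted carbon at nitrogen path and the substituted carbon at carbon path lie too close to name a winner.

Next, what sets the two transition states apart, one question at a time. How far along are the forming bonds on average? The mean share of their change in bond order that the two forming bonds have made at the transition state of the substituted carbon at carbon path, 16%, and that at the transition state of the substituted carbon at nitrogen path, 16%, are about the same. Where on the path do the saddle points sit? The transition state is early in both paths. How evenly does each pair of bonds move? The synchronicity at the transition state of the substituted carbon at carbon path, 0.87, is smaller than that at the transition state of the substituted carbon at nitrogen path, 0.99.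

Then the far side of the reaction, the two ring products. The reaction energy in electronic energy between the separate, relaxed molecules of the two sides at ωB97M-V/def2-TZVP//B3LYP-D3(BJ)/def2-SVP in the gas phase on the substituted carbon at nitrogen path, -119.1 kcal/mol, is lower than that on the substituted carbon at carbon path, -114.3 kcal/mol.

One more look at the two barriers, this time with the method that produced the geometries: the barrier in electronic energy above the separated molecules at B3LYP-D3(BJ)/def2-SVP in the gas phase on the substituted carbon at carbon path, 7.3 kcal/mol, and that on the substituted carbon at nitrogen path, 7.2 kcal/mol, are about the same.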